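Look at the two structures with me, and start where the forecaster started. The forecaster thought of a dipole meeting a plain alkene in one go. To fix names, partner A is `[CH2:5]=[N+:4](C)[N-:2]C(=O)OC`, which bears N2, N4 and C5, and partner B is `[CH2:6]=[CH:8]C`, which bears C6 and C8. As drawn, N2 carries a formal negative charge and the methyl carbamate group, N4 carries a formal positive charge and a methyl group, and C5 is a methylene end. In the alkene, C8 carries the methyl group and C6 is the unsubstituted end.

What has to happen? C5-C8 forms and N2-C6 forms, so a ring closes. The product `COC(=O)N1C[C@H](C)CN1C` is a five-membered ring with two neighbouring nitrogen atoms in it.

Now the forecaster's reasoning, kept short. The forecaster judged the nitrogen end to be the more nucleophilic end of the dipole, and it reasoned that the methyl group leaves the substituted alkene carbon less nucleophilic. From that it expected the bond to nitrogen to be the shorter of the two at the saddle point. The carbon-carbon contact should stay longer, the forecaster argued, since its alkene partner bears the methyl group and would donate more weakly. How high would the climb be? The forecaster reasoned that the alkene is poorly activated and that the carbamate group stabilises the dipole, so the barrier should come out intermediate. And where on the path would the saddle point lie? The forecaster thought both new bonds would still be long against their final single-bond lengths, so it guessed an early transition state.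

That is all you can do with your eyes alone. Turn now to the optimised saddle point, which has the exo shape. You begin with geometry, one bond at a time. The carbon-carbon contact comes out as a C5-C8 distance of 2.28 Å at the transition state. On this length, the forecast of 2.35 Å for C5-C8 is 0.07 Å longer than the calculated value and counts as a hit. What about the bond to nitrogen? The same structure has an N2-C6 distance of 2.26 Å. The forecast of 2.15 Å for N2-C6 is 0.11 Å shorter than the calculated value and counts as a hit. For scale, keep the end points in view: the path finishes with a C5-C8 distance of 1.54 Å at the product end of the path and an N2-C6 distance of 1.47 Å.

Lengths are one measure; how far have the electrons come? A word on definitions is needed here: the bond orders are of Wiberg's kind, in the IAO basis and the charges are IAO charges, at B3LYP-D3(BJ)/def2-SVP. By that measure, C5-C8 stands at 33% of its change in bond order at the transition state, and N2-C6 stands at 29% of its change in bond order. You can also ask the calculation for one figure covering both bonds: the two forming bonds have made 31% of their change in bond order on average. As to the place of the saddle point on the path, the blind forecast that the transition state would be early holds: the transition state is early.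

Only now do you need energies, and they need a convention. Note it once: what follows is electronic energy at ωB97M-V/def2-TZVP on geometries from B3LYP-D3(BJ)/def2-SVP in the gas phase wherever nothing else is named, with each barrier counted from the separated molecules. What does the ring closure give back overall? The calculation finds a reaction energy in electronic energy between the separate, relaxed molecules of the two sides at ωB97M-V/def2-TZVP//B3LYP-D3(BJ)/def2-SVP in the gas phase that comes to -51.6 kcal/mol. And how high is the climb to the saddle point? It comes out as a 7.8 kcal/mol barrier in electronic energy above the separated molecules at ωB97M-V/def2-TZVP//B3LYP-D3(BJ)/def2-SVP in the gas phase. Turning to that height, the blind forecast of 15.5 kcal/mol for the barrier in electronic energy above the separated molecules at ωB97M-V/def2-TZVP//B3LYP-D3(BJ)/def2-SVP in the gas phase lies 7.7 kcal/mol over the calculated value.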